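What could the forecaster see, and what was hidden from it? It saw the two drawn molecules, the product, and the list of bonds that change. It saw no energy, no length and no bond order. To fix the names: partner A is `[CH:4]#[N+:6][NH-:8]`, which bears C4, N6 and N8, and partner B is `[CH2:5]=[C:7](C)OCC`, which bears C5 and C7. As drawn, C4-C7 forms and N8-C5 forms, and these close the five-membered ring of `CCO[C@@:7]1(C)[CH:4]=[N:6][NH:8][CH2:5]1`. C7 carries the ethoxy group and a methyl group, while C5 is a plain methylene end.

From there the forecaster reasoned about how the ends pair up. It thought that the ethoxy and methyl groups push electron density toward C5, and it reasoned that C7 would be the electrophilic end. In the forecaster's view C4 was the electrophilic terminus of the other molecule and N8 the nucleophilic one. The forecaster concluded that the pairing asked about would be the mismatched one. It also expected that making a bond at a carbon that becomes quaternary would cost extra, so the barrier should come out above what the matched orientation would need. For the geometry the forecaster expected N8-C5 to be the tighter of the two contacts at the saddle point, and it expected C4-C7 to be the more stretched one. The forecaster argued that so reactive a dipole should release much energy on ring closure, and it expected a transition state of reactant-like appearance.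

What has to be known to test this? The geometry of the saddle point comes into question at once, beginning with the carbon-carbon contact. The optimised structure has C4-C7 measuring 2.21 Å at the transition state. On that distance, the forecast of 2.35 Å for C4-C7 was 0.14 Å too long, which counts as a hit. And the contact at the methylene end? There the same structure shows N8-C5 measuring 2.39 Å. The forecast of 2.15 Å for N8-C5 was 0.24 Å too short. The guess that N8-C5 would be the tighter of the two contacts did not hold: C4-C7 is the shorter one.

A length alone says nothing about how much bonding there is, and a convention is needed for that: charges are IAO charges and bond orders are Wiberg bond orders in the IAO basis, at B3LYP-D3(BJ)/def2-SVP. By that count, C4-C7 has covered 31% of the way to its product bond order at the transition state, and N8-C5 has covered 27% of the way to its product bond order. Set side by side, the bond order of C4-C7 at the transition state, 0.30, and that of N8-C5, 0.27, are about the same. Where on the path does that place the saddle point? The blind forecast that the transition state would be early holds: the transition state is early.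

How high is the climb? An energy means something only once its terms are fixed: unless something else is named, an energy here is an electronic energy at ωB97M-V/def2-TZVP on geometries from B3LYP-D3(BJ)/def2-SVP in the gas phase, and a barrier is counted from the separated molecules. What does bending each molecule into its shape at the saddle point cost? In the calculation, the electronic distortion energy of partner B at B3LYP-D3(BJ)/def2-SVP in the gas phase, 8.9 kcal/mol, is smaller than that of partner A, 16.5 kcal/mol. Against that cost stands an electronic interaction energy of -13.7 kcal/mol between the two distorted partners at the transition state at B3LYP-D3(BJ)/def2-SVP in the gas phase. Does the choice of method matter? One answer is a barrier in electronic energy above the separated molecules at B3LYP-D3(BJ)/def2-SVP in the gas phase that comes to 11.6 kcal/mol. The value to judge by is a barrier in electronic energy above the separated molecules at ωB97M-V/def2-TZVP//B3LYP-D3(BJ)/def2-SVP in the gas phase that comes to 15.9 kcal/mol. For the height of the barrier, the blind forecast of 13.0 kcal/mol for the barrier in electronic energy above the separated molecules at ωB97M-V/def2-TZVP//B3LYP-D3(BJ)/def2-SVP in the gas phase was 2.9 kcal/mol too low.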